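Read as drawn, the reactant `C/[CH:7]=[CH:8]\[CH2:1][B:5](C)C` has a dimethylboryl group on the methylene carbon C1, and that carbon is joined to C8, one end of the carbon-carbon double bond. The other end of that double bond, C7, bears a methyl group and one hydrogen, while C8 bears one hydrogen and C1. The double bond is drawn cis, with the methyl group on C7 and the methylene carbon C1 on the same side. Boron, B5, has three carbon neighbours: C1 and two methyl groups. The product `C[C@H:7]([CH:8]=[CH2:1])[B:5](C)C` has the same atoms joined differently. Boron now stands on C7, which bears the methyl group, one hydrogen, C8 and B5, four different groups, and which is drawn as a stereocentre of one configuration. C8 and C1 make up a terminal vinyl group, with C1 a methylene end that bears two hydrogens and no other group. The step drawn here, read from left to right, is a 1,3-borotropic shift of an allylboron compound.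

Four bonds change between the left structure and the right one. B5-C7 forms. B5-C1 breaks. C1-C8 rises to a double bond. C8-C7 drops to a single bond. The reacting atoms are therefore four: B5 and the three carbons C1, C8 and C7 of the allyl unit. C8 is the middle carbon of that unit, and on both sides it bears its one hydrogen and is bonded to C1 and C7. The two ends of the unit differ as drawn. C1 bears two hydrogens and has C8 as its only carbon neighbour, whereas C7 bears a methyl group and one hydrogen. So boron leaves an end with two hydrogens and arrives at an end with a methyl group. Reactant and product are isomers, with the same atoms on both sides of the arrow. The methyl groups on B5 and on C7 appear on both sides of the step with their bonds as they were.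

How far a bond has come means the share that it has made of its change in Wiberg bond order between the path's two ends; energies are electronic, at B3LYP-D3(BJ)/def2-SVP, in the gas phase, counted from the minimum at the reactant end of the path. 17.2 kcal/mol is the barrier, +3.1 kcal/mol the reaction energy. The saddle point has B5-C7 at 1.82 Å (bond order 0.60) and B5-C1 at 1.86 Å (bond order 0.56). 53%: so far, on the mean, the two forming and breaking bonds have come at the saddle point; over 52 steps of the class, computed alike, the median is 54%, and the middle eight tenths run from 51% to 58%: this step lies inside that span. Up to a reaction energy of +5.4 kcal/mol, their median, these steps make up the less uphill half, with saddle points at a median of 53%; the other half at 54%: within a point of each other: in this class the two halves do not part; this step is of the less uphill half. Beside two other classes computed alike, from the most downhill on, each with its median reaction energy and the median of how far the bonds have come at its saddle points: a loss of carbon dioxide from a dioxazolone to an isocyanate (the Lossen type), 206 steps: -46.1 kcal/mol, 45%; a transfer of two hydrogens from formic acid to an imine, drawn as one step, 75 steps: -19.4 kcal/mol, 50%; this step's class, 52 steps: +5.4 kcal/mol, 54%. Eight of ten or more of the steps of this step's class keep within 4 points of its median; allow for as much on a next step of the class.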